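`Clc1ccccc1[C:1]1([C:4](=[O:6])[N-:7][Br:8])CC1`

Let's start with what is on the board, before any energy. The molecule holds a three-membered ring of carbons. One ring carbon, C1, carries a phenyl ring with a chlorine next to its point of attachment, and it also carries the carbonyl carbon C4. C4 is double-bonded to O6 and single-bonded to N7. N7 bears the negative formal charge and the bromine Br8. So C4 stands between C1 and N7, and C1 and N7 share no bond yet.

Here is the whole step: `Clc1ccccc1[C:1]1([C:4](=[O:6])[N-:7][Br:8])CC1>>Clc1ccccc1[C:1]1([N:7]=[C:4]=[O:6])CC1.[Br-:8]`. The step drawn here, read from left to right, is a Hofmann rearrangement of an N-haloamide anion to an isocyanate and a halide ion.

Reading the two ends against each other, we see that C1-N7 forms, C1-C4 breaks and N7-Br8 breaks. C4-N7 rises to a double bond. The formal negative charge stands on N7 on the left and on Br8 on the right.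

Now our questions. How high is the pass between these two ends? From which point do we count it? What happens to that number when we keep the structures and change the level? And what does the surrounding medium do to it?

We need a convention for the count: unless something else is named, an energy here is an electronic energy at ωB97M-V/def2-TZVP on geometries from B3LYP-D3(BJ)/ma-def2-SVP (with p functions on hydrogen) in a conductor-like polarizable continuum model of water and a barrier is counted from the reactant at its lowest located minimum; the geometries were optimised in that medium too. On that count, the saddle point carries a barrier of 21.5 kcal/mol in electronic energy above the reactant at its lowest located minimum at ωB97M-V/def2-TZVP//B3LYP-D3(BJ)/ma-def2-SVP (with p functions on hydrogen) in a conductor-like polarizable continuum model of water.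

Let's look at the zero next. The path itself has a minimum at its reactant end, and that minimum is a starting point of its own. Counted from there, the same saddle point carries a barrier of 19.7 kcal/mol in electronic energy above the minimum at the reactant end of the path at ωB97M-V/def2-TZVP//B3LYP-D3(BJ)/ma-def2-SVP (with p functions on hydrogen) in a conductor-like polarizable continuum model of water.

Back to the first zero, and now we vary the level. One set of structures, the saddle point and the minima on both sides as optimised at B3LYP-D3(BJ)/ma-def2-SVP (with p functions on hydrogen), gives a barrier in electronic energy above the reactant at its lowest located minimum in a conductor-like polarizable continuum model of water of 16.9 kcal/mol at B3LYP-D3(BJ)/ma-def2-SVP (with p functions on hydrogen), 15.8 kcal/mol at B3LYP-D3(BJ)/def2-TZVP, 21.2 kcal/mol at M06-2X/def2-TZVP and 21.5 kcal/mol at ωB97M-V/def2-TZVP.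

The surrounding medium comes last, with three continuum models to go through. Going from the gas phase to a conductor-like polarizable continuum model of dichloromethane at B3LYP-D3(BJ)/ma-def2-SVP (with p functions on hydrogen), both on the geometries optimised in a conductor-like polarizable continuum model of water, in electronic energy, lowers the barrier, counted from the reactant at its lowest located minimum, by 4.1 kcal/mol. For the second model, going from the gas phase to a conductor-like polarizable continuum model of acetonitrile at B3LYP-D3(BJ)/ma-def2-SVP (with p functions on hydrogen), both on the geometries optimised in a conductor-like polarizable continuum model of water, in electronic energy, lowers the barrier, counted from the reactant at its lowest located minimum, by 4.8 kcal/mol. And for the third, going from the gas phase to a conductor-like polarizable continuum model of water at B3LYP-D3(BJ)/ma-def2-SVP (with p functions on hydrogen), both on the geometries optimised in a conductor-like polarizable continuum model of water, in electronic energy, lowers the barrier, counted from the reactant at its lowest located minimum, by 5.0 kcal/mol.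

Where does the step lead? The step has a reaction energy of -38.3 kcal/mol in electronic energy between the minima at the two ends of the path at ωB97M-V/def2-TZVP//B3LYP-D3(BJ)/ma-def2-SVP (with p functions on hydrogen) in a conductor-like polarizable continuum model of water. The path has a reaction energy of -41.8 kcal/mol in electronic energy between the minima at the two ends of the path at B3LYP-D3(BJ)/ma-def2-SVP (with p functions on hydrogen) in a conductor-like polarizable continuum model of water.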